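The diene `[CH2:4]=[CH:8][C:6](=[CH2:9])Br` carries a bromine atom on C6, an inner carbon of its four-carbon chain, and both of its ends, C9 and C4, are unsubstituted methylene groups. The aldehyde `CC(C)[CH:1]=[O:3]` bears an isopropyl group and one hydrogen on the carbonyl carbon C1, and O3 has no further neighbour. In the product `CC(C)[C@H:1]1[CH2:9][C:6](Br)=[CH:8][CH2:4][O:3]1` these atoms are joined in a ring with O3 as its one heteroatom. Two new bonds are needed for that: C9-C1 forms and C4-O3 forms. C9-C6 drops to a single bond, C8-C4 drops to a single bond, and C1-O3 drops to a single bond, while C6-C8 rises to a double bond. At the saddle point the reacting atoms form a ring of six atoms, in the exo arrangement.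

The forecaster reasoned that a carbonyl group would be a poor two-atom partner for a diene that has no help from a Lewis acid. It expected the climb to exceed that of an all-carbon analogue for this reason. The bromine on C6 should, to the forecaster, do hardly anything to ease the climb. For the energy balance the forecaster argued that a strong carbon-oxygen pi bond would have to be given up. It therefore expected a release of energy below that of a carbocyclic ring closure.

A word on conventions comes before any energy: barriers are counted from the separated molecules; unless something else is named they are given in electronic energy, in the gas phase, at ωB97M-V/def2-TZVP//B3LYP-D3(BJ)/def2-SVP. For this saddle point the calculation yields a barrier in electronic energy above the separated molecules at ωB97M-V/def2-TZVP//B3LYP-D3(BJ)/def2-SVP in the gas phase that comes to 26.6 kcal/mol. The blind forecast of 28.0 kcal/mol for the barrier in electronic energy above the separated molecules at ωB97M-V/def2-TZVP//B3LYP-D3(BJ)/def2-SVP in the gas phase was 1.4 kcal/mol too high, which counts as a hit. Across the whole step the calculation finds a -28.5 kcal/mol reaction energy in electronic energy between the separate, relaxed molecules of the two sides at ωB97M-V/def2-TZVP//B3LYP-D3(BJ)/def2-SVP in the gas phase. On that balance, the blind forecast of -18.0 kcal/mol for the reaction energy in electronic energy between the separate, relaxed molecules of the two sides at ωB97M-V/def2-TZVP//B3LYP-D3(BJ)/def2-SVP in the gas phase was 10.5 kcal/mol too high.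

The same geometries can be evaluated with other functionals and basis sets: the barrier in electronic energy above the separated molecules in the gas phase, always with the saddle point and the minima on both sides as optimised at B3LYP-D3(BJ)/def2-SVP, comes to 21.4 kcal/mol at B3LYP-D3(BJ)/def2-SVP, 27.8 kcal/mol at B3LYP/6-31G(d), 24.7 kcal/mol at B3LYP-D3(BJ)/def2-TZVP, 19.6 kcal/mol at PBE0-D3(BJ)/def2-SVP and 26.6 kcal/mol at ωB97M-V/def2-TZVP. Expressed as shifts, set against B3LYP-D3(BJ)/def2-SVP, B3LYP/6-31G(d)//B3LYP-D3(BJ)/def2-SVP raises the barrier, counted from the separated molecules, by 6.4 kcal/mol, both in electronic energy in the gas phase. With the bigger basis, set against B3LYP-D3(BJ)/def2-SVP, B3LYP-D3(BJ)/def2-TZVP//B3LYP-D3(BJ)/def2-SVP raises the barrier, counted from the separated molecules, by 3.4 kcal/mol, both in electronic energy in the gas phase. With the other functional, set against B3LYP-D3(BJ)/def2-SVP, PBE0-D3(BJ)/def2-SVP//B3LYP-D3(BJ)/def2-SVP lowers the barrier, counted from the separated molecules, by 1.8 kcal/mol, both in electronic energy in the gas phase. The surrounding medium is the remaining variable. For toluene, going from the gas phase to a conductor-like polarizable continuum model of toluene at B3LYP-D3(BJ)/def2-SVP, in electronic energy, moves the barrier, counted from the separated molecules, by 0.8 kcal/mol, which counts as about the same, and going from the gas phase to the SMD (solvation model based on density) continuum model of toluene at B3LYP-D3(BJ)/def2-SVP, in electronic energy, moves the barrier, counted from the separated molecules, by 0.5 kcal/mol, which counts as about the same. For acetonitrile, going from the gas phase to a conductor-like polarizable continuum model of acetonitrile at B3LYP-D3(BJ)/def2-SVP, in electronic energy, raises the barrier, counted from the separated molecules, by 1.4 kcal/mol, and going from the gas phase to the SMD (solvation model based on density) continuum model of acetonitrile at B3LYP-D3(BJ)/def2-SVP, in electronic energy, moves the barrier, counted from the separated molecules, by 0.7 kcal/mol, which counts as about the same.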